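The ring of atoms in which the bonds change has five members at the saddle point of `CC[N+:7](=[CH2:3])[O-:4].C/[CH:5]=[CH:1]/C1OCCO1>>CC[N:7]1[CH2:3][C@@H:1](C2OCCO2)[C@H:5](C)[O:4]1`: C3, N7 and O4 from one molecule, C1 and C5 from the other. As drawn, from left to right, this step is a 1,3-dipolar cycloaddition of a nitrone to an alkene. In `CC[N+:7](=[CH2:3])[O-:4]`, the nitrogen N7 carries an ethyl group and a formal positive charge; it is double-bonded to the methylene carbon C3 and single-bonded to O4, which carries the formal negative charge. In `C/[CH:5]=[CH:1]/C1OCCO1`, C1 and C5 share a double bond, drawn trans; C5 carries a methyl group and C1 the dioxolane ring.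

The drawn product is `CC[N:7]1[CH2:3][C@@H:1](C2OCCO2)[C@H:5](C)[O:4]1`, and reading across to it, two bonds form. C3-C1 forms between the methylene carbon and the alkene carbon bearing the dioxolane ring. O4-C5 forms between the oxygen and the alkene carbon bearing the methyl group. C3-N7 drops to a single bond, and C1-C5 drops to a single bond. C1 and C5 become stereocentres, drawn with a defined configuration. The transition state is endo, with the methyl group as the reference group on the alkene.

The saddle point and the minima on both sides were optimised at B3LYP-D3(BJ)/def2-SVP; each further level is a single point on those geometries. Two questions are open. How high is the barrier to this saddle point, and what is the reaction energy of the step? How far do these numbers differ from level to level?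

What follows is electronic energy at B3LYP-D3(BJ)/def2-SVP in the gas phase, with each barrier counted from the separated molecules, wherever nothing else is named. Reaching the saddle point takes a barrier of 7.3 kcal/mol at B3LYP-D3(BJ)/def2-SVP in the gas phase, in electronic energy, above the separated molecules. The step as a whole comes with a reaction energy of -34.3 kcal/mol at B3LYP-D3(BJ)/def2-SVP in the gas phase, in electronic energy, between the separate, relaxed molecules of the two sides.

The next single point changes the basis set alone. The step now shows a barrier of 12.0 kcal/mol at B3LYP-D3(BJ)/def2-TZVP//B3LYP-D3(BJ)/def2-SVP in the gas phase, in electronic energy, above the separated molecules. Beside it stands a reaction energy of -26.2 kcal/mol at B3LYP-D3(BJ)/def2-TZVP//B3LYP-D3(BJ)/def2-SVP in the gas phase, in electronic energy, between the separate, relaxed molecules of the two sides. Set against the geometry's own level, from B3LYP-D3(BJ)/def2-SVP to B3LYP-D3(BJ)/def2-TZVP//B3LYP-D3(BJ)/def2-SVP the barrier, counted from the separated molecules, rises by 4.7 kcal/mol; both barriers are in electronic energy in the gas phase.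

What comes out when the basis set stays and another functional takes over? One such single point arrives at a barrier of 10.2 kcal/mol at PBE0-D3(BJ)/def2-TZVP//B3LYP-D3(BJ)/def2-SVP in the gas phase, in electronic energy, above the separated molecules. For the whole step it has a reaction energy of -35.2 kcal/mol at PBE0-D3(BJ)/def2-TZVP//B3LYP-D3(BJ)/def2-SVP in the gas phase, in electronic energy, between the separate, relaxed molecules of the two sides. Against the geometry's own level, from B3LYP-D3(BJ)/def2-SVP to PBE0-D3(BJ)/def2-TZVP//B3LYP-D3(BJ)/def2-SVP the barrier, counted from the separated molecules, rises by 2.9 kcal/mol; both barriers are in electronic energy in the gas phase.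

One more single point remains, on the same basis set again. Here the saddle point comes with a barrier of 14.0 kcal/mol at ωB97X-D/def2-TZVP//B3LYP-D3(BJ)/def2-SVP in the gas phase, in electronic energy, above the separated molecules. The step as a whole carries a reaction energy of -34.2 kcal/mol at ωB97X-D/def2-TZVP//B3LYP-D3(BJ)/def2-SVP in the gas phase, in electronic energy, between the separate, relaxed molecules of the two sides. For this last single point, from B3LYP-D3(BJ)/def2-SVP to ωB97X-D/def2-TZVP//B3LYP-D3(BJ)/def2-SVP the barrier, counted from the separated molecules, rises by 6.7 kcal/mol; both barriers are in electronic energy in the gas phase.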